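I start with what the forecaster could see: the two structures, the bonds that change, the level, the medium. It saw no number of the calculation. I begin from the same place, with the drawing alone: `Fc1cc(F)cc(/[CH:5]=[S+:4]/[O-:3])c1.CS[CH:1]=[CH2:2]>>CS[C@@H:1]1[C@@H:5](c2cc(F)cc(F)c2)[S:4][O:3][CH2:2]1`.

As drawn, from left to right, this step is a 1,3-dipolar cycloaddition of a sulfine (a thiocarbonyl oxide) to an alkene.

Partner A is `[O-:3]/[S+:4]=[CH:5]/c1cc(F)cc(F)c1`, which bears O3, S4 and C5, and partner B is `[CH2:2]=[CH:1]SC`, which bears C1 and C2.

I read the atoms one by one. Partner A runs from O3 through S4 to C5. O3 carries the formal negative charge and S4 the formal positive charge. C5 bears an aryl ring with two fluorines. Partner B has just two alkene carbons: C1 bears the methylthio group, and C2 is the methylene end. Two bonds form: C5-C1 and O3-C2. C5-S4 drops to a single bond. C1-C2 drops to a single bond as well. The product ring has five atoms, and S4 stays bound to both C5 and O3. That settles the drawing.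

Now the forecast. The forecaster reasoned that the methylthio group on C1 could stabilize positive charge there. It expected O3 to attack C2 first, with C5 catching up at C1. The forecaster argued that the two fluorines would encourage the oxygen end to lead. It expected O3-C2 to be clearly shorter than C5-C1 at the transition state. The forecaster pictured C5-C1 as still quite long. The forecaster judged both partners only moderately reactive. The forecaster inferred a value for the barrier from that judgment. It expected a central transition state.

I turn to the calculation and commit to one question at a time. The saddle point has a single imaginary frequency of 481i cm-1. The path has a single stage.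

The carbon end comes up now. The optimised structure has C5-C1 measuring 2.32 Å at the transition state. The forecast of 2.45 Å for C5-C1 was 0.13 Å too long, which counts as a hit.

Next I go to the other new bond, where the same structure has O3-C2 measuring 1.99 Å. The forecast of 2.05 Å for O3-C2 was 0.06 Å too long, which counts as a hit. For scale, the path ends with C5-C1 measuring 1.56 Å at the product end of the path and O3-C2 measuring 1.42 Å.

Lengths alone leave me short of a position on the path, so I need another measure. Bond orders are Wiberg bond orders in the IAO basis and charges are IAO charges, at B3LYP-D3(BJ)/def2-SVP. At the saddle point I find a C5-C1 bond order of 0.33 at the transition state and an O3-C2 bond order of 0.42. Around them stand a C5-S4 bond order of 1.26, a C1-C2 bond order of 1.46 and an O3-S4 bond order of 1.09.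

How far have the new bonds come? C5-C1 stands at 34% of its change in bond order, and O3-C2 stands at 43% of its change in bond order. The two forming bonds have made 38% of their change in bond order on average. The blind forecast that the transition state would be central does not hold: the transition state is early.

Which way does the charge go? I check the frontier orbitals. The gap from the HOMO of partner B to the LUMO of partner A at B3LYP-D3(BJ)/def2-SVP, 2.9 eV, is smaller than the gap from the HOMO of partner A to the LUMO of partner B at B3LYP-D3(BJ)/def2-SVP, 6.9 eV. Partner B has given up 0.15 e of charge at the transition state, and partner A has taken up 0.15 e of charge at the transition state.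

Energy is next. What follows is electronic energy at ωB97M-V/def2-TZVP on geometries from B3LYP-D3(BJ)/def2-SVP in the gas phase wherever nothing else is named, with each barrier counted from the complex of the two partners. This step's numbers are for its exo transition state. I take the cost of bending the partners into shape: the electronic distortion energy of partner A at B3LYP-D3(BJ)/def2-SVP in the gas phase, 13.9 kcal/mol, is larger than that of partner B, 8.7 kcal/mol. Against that cost stands an electronic interaction energy of -13.6 kcal/mol between the two distorted partners at the transition state at B3LYP-D3(BJ)/def2-SVP in the gas phase. For the whole step the calculation has a -26.0 kcal/mol reaction energy in electronic energy between the minima at the two ends of the path at ωB97M-V/def2-TZVP//B3LYP-D3(BJ)/def2-SVP in the gas phase.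

One question remains: how high is the saddle point? On the geometries optimised at B3LYP-D3(BJ)/def2-SVP, the saddle point's and those of the minima on both sides, the barrier in electronic energy above the complex of the two partners in the gas phase comes to 20.0 kcal/mol at B3LYP-D3(BJ)/def2-SVP, 19.0 kcal/mol at B3LYP-D3(BJ)/6-31G(d), 22.3 kcal/mol at M06-2X/6-311+G(d,p), 23.8 kcal/mol at ωB97X-D/def2-SVP and 28.2 kcal/mol at ωB97M-V/def2-TZVP. The blind forecast of 16.0 kcal/mol for the barrier in electronic energy above the complex of the two partners at ωB97M-V/def2-TZVP//B3LYP-D3(BJ)/def2-SVP in the gas phase was 12.2 kcal/mol too low.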